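`C(CO[CH3:4])N[CH:1]=[O:2]`

The methyl carbon C4 sits on the ether oxygen at one end of a two-carbon chain, and the formyl carbon C1 sits on the nitrogen at the other end, with O2 double-bonded to it: `C(CO[CH3:4])N[CH:1]=[O:2]>>C1CO[CH2:4][C@H:1]([OH:2])N1`.

Sorted by what happens to the bonds, this step stands with steps that start from one molecule, from two public data sets, recomputed at one level, in which likewise a carbon-carbon bond forms, a hydrogen-oxygen bond forms, a carbon-hydrogen bond breaks and a carbon-oxygen double bond becomes a single bond. Membership goes by the changing bonds and by which of them share an atom, not by what else the molecule bears; the largest member has 10 non-hydrogen atoms.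

What does each reacting atom bear in the reactant, `[CH3:4]OCCN[CH:1]=[O:2]`? The molecule is a formamide whose nitrogen carries a methoxyethyl chain. C4 bears three hydrogens, H4 among them, and its one other neighbour is the ether oxygen. C1 bears one hydrogen, O2 and the amide nitrogen, which has a hydrogen of its own.

Which bonds change? C4-H4 breaks and O2-H4 forms, which hands H4 from carbon to oxygen. C4-C1 forms, and C1-O2 drops to a single bond. At the saddle point the reacting atoms C4, H4, O2 and C1 form a ring of four atoms.

What is new in the product, `[OH:2][C@H:1]1[CH2:4]OCCN1`? It is a morpholine: a ring of six atoms with the oxygen and the nitrogen opposite each other. C1 now bears a hydroxyl group, its hydrogen and the nitrogen, and C4, now a methylene, links it to the ring oxygen.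

Both barriers count from the minimum at the reactant end of the path, at B3LYP-D3(BJ)/def2-SVP in the gas phase, with geometries and harmonic frequencies of that level; in this class one molecule passes through the saddle point. At absolute zero the vibrations still hold energy, the zero-point energy; its change up to the saddle point corrects the electronic barrier. This step's barrier: 85.0 kcal/mol in electronic energy, 81.7 kcal/mol with zero-point energy; the correction is -3.3 kcal/mol. 96 of this class's steps give a median correction of -3.5 kcal/mol; their middle four fifths span -4.5 kcal/mol to -2.6 kcal/mol; the step told here lies inside that range. An estimate for a further step of the class: its electronic barrier with 3.5 kcal/mol taken off, give or take 1.0 kcal/mol; at least four counted steps in five bear that out. Here: 81.5 kcal/mol with the median correction, 81.7 kcal/mol by the calculation: 0.2 kcal/mol apart, inside the margin.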